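Look first at what you can read off the drawing. In the five-membered ring of the diene `CC[C:9]1=[CH:7][CH:5]=[CH:2]C1`, the ethyl group stands on C9 at one end of the diene, and C2 at the other end bears one hydrogen. The ring methylene links C2 and C9. Now the partner, `C[N:3]=[O:8]`: a methyl group stands on N3, and O8 bears no group at all.

Which bonds can form? The two ends of the nitroso group can meet the two ends of the diene in two ways. In the meta pairing, C2-N3 forms and C9-O8 forms, as in `CC[C:9]1=[CH:7][CH:5]=[CH:2]C1.C[N:3]=[O:8]>>CC[C@@:9]12C[C@@H:2]([CH:5]=[CH:7]1)[N:3](C)[O:8]2`. In the ortho pairing, C9-N3 forms and C2-O8 forms, as in `CC[C:9]1=[CH:7][CH:5]=[CH:2]C1.C[N:3]=[O:8]>>CC[C@@:9]12C[C@@H:2]([CH:5]=[CH:7]1)[O:8][N:3]2C`. Either way, the reacting atoms form a ring of six atoms at the transition state. C5-C7 rises to a double bond, while C2-C5, C7-C9 and N3-O8 all drop to a single bond. Each pairing comes in two shapes, endo and exo, with the same bonds. That gives four paths from the same two molecules.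

What would one expect from the structures alone? The forecaster reasoned that the ethyl group on C9 would enlarge the orbital coefficient at C2 in the filled frontier orbital of the diene. It reasoned that the empty orbital of the nitroso group would be concentrated on nitrogen, and that N3 would want to bond to C2. The forecaster argued that the smaller O8 would reach the ethyl-bearing C9 at less cost than the methylated N3. The forecaster thought that the endo shape would gain nothing from a conjugating group and that the methyl on N3 would be pushed against the ring. The forecaster expected that the barriers would rise in the order exo meta, endo meta, exo ortho, endo ortho.

In the calculation, the level is ωB97M-V/def2-TZVP//B3LYP-D3(BJ)/def2-SVP in the gas phase and the energies are given in electronic energy, unless something else is named; a barrier is counted from the separated molecules. The blind forecast that the barriers would rise in the order the exo meta path, the endo meta path, the exo ortho path and the endo ortho path does not hold: in rising order of the barrier in electronic energy above the separated molecules at ωB97M-V/def2-TZVP//B3LYP-D3(BJ)/def2-SVP in the gas phase: the endo meta path, 11.0 kcal/mol, and the endo ortho path, 11.1 kcal/mol, about the same; the exo meta path, 19.5 kcal/mol; the exo ortho path, 21.7 kcal/mol.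

How do the two endo paths stand against each other? The barrier in electronic energy above the separated molecules at ωB97M-V/def2-TZVP//B3LYP-D3(BJ)/def2-SVP in the gas phase of the endo meta path and that of the endo ortho path lie 0.1 kcal/mol apart, which counts as about the same. The endo meta path and the endo ortho path lie too close to name a winner. What about the exo paths? The barrier in electronic energy above the separated molecules at ωB97M-V/def2-TZVP//B3LYP-D3(BJ)/def2-SVP in the gas phase of the endo meta path lies 8.5 kcal/mol below that of the exo meta path. With the exo ortho path in view, the barrier in electronic energy above the separated molecules at ωB97M-V/def2-TZVP//B3LYP-D3(BJ)/def2-SVP in the gas phase of the endo meta path lies 10.7 kcal/mol below that of the exo ortho path.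

And the products? The endo and exo paths of one pairing end at the same product as drawn, `CC[C@]12C=C[C@H](C1)N(C)O2` for meta and `CC[C@]12C=C[C@H](C1)ON2C` for ortho. In rising order of the reaction energy in electronic energy between the separate, relaxed molecules of the two sides at ωB97M-V/def2-TZVP//B3LYP-D3(BJ)/def2-SVP in the gas phase: the endo meta path, -20.9 kcal/mol, and the exo meta path, -20.9 kcal/mol, about the same; the endo ortho path, -19.7 kcal/mol, and the exo ortho path, -19.7 kcal/mol, about the same.

What do the transition states look like? The charges are IAO charges and the bond orders are of Wiberg's kind, in the IAO basis, at B3LYP-D3(BJ)/def2-SVP. Take the endo meta path: the two forming bonds have made 35% of their change in bond order on average at the transition state of the endo meta path. The transition state of the endo meta path is early, and at the transition state of the endo meta path, C2-N3 is further along than C9-O8. Now swap the ends of the nitroso group and stay endo: the two forming bonds have made 35% of their change in bond order on average at the transition state of the endo ortho path. The transition state of the endo ortho path is early, and at the transition state of the endo ortho path, C2-O8 is less advanced than C9-N3. Go over to exo with the meta pairing: the two forming bonds have made 43% of their change in bond order on average at the transition state of the exo meta path. The transition state of the exo meta path is central, and at the transition state of the exo meta path, C2-N3 is further along than C9-O8. And the exo ortho case? The two forming bonds have made 46% of their change in bond order on average at the transition state of the exo ortho path. The transition state of the exo ortho path is central, and at the transition state of the exo ortho path, C2-O8 is less advanced than C9-N3.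

How evenly do the two forming bonds move? In rising order of the synchronicity at the transition state: the endo meta path, 0.49, and the endo ortho path, 0.50, about the same; the exo meta path, 0.72, and the exo ortho path, 0.72, about the same. Look at N3 across the four paths: in rising order of the charge on N3 at the transition state: the exo meta path, 0.01 e, and the exo ortho path, 0.02 e, about the same; the endo meta path, 0.05 e, and the endo ortho path, 0.06 e, about the same.

Does the charge on N3 go along with the barrier here?

Among the four paths, in every pair that differs in both, the lower barrier in electronic energy above the separated molecules at ωB97M-V/def2-TZVP//B3LYP-D3(BJ)/def2-SVP in the gas phase goes with the more positive charge on N3 at the transition state; in one further pair the barrier differs though that charge does not.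

And the share of bond change made by the two forming bonds, does it go along with the barrier?

Among the four paths, in every pair that differs in both, the lower barrier in electronic energy above the separated molecules at ωB97M-V/def2-TZVP//B3LYP-D3(BJ)/def2-SVP in the gas phase goes with the smaller mean share of their change in bond order that the two forming bonds have made at the transition state; in one further pair the barrier differs though that share does not.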